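Let us start with what is drawn. The reaction on the board is `O[O-:7].C[CH:8](C)[F:4]>>C[CH:8](C)[O:7]O.[F-:4]`. C8 is a secondary carbon: it bears two methyl groups, one hydrogen and the fluorine F4. O7 is the terminal oxygen of a two-oxygen anion; it bears the formal negative charge, and its neighbour is an oxygen with a hydrogen on it. To fix our names, partner A is `[O-:7]O`, which bears O7, and partner B is `C[CH:8](C)[F:4]`, which bears F4 and C8. Two bonds are at stake: O7-C8 forms, and C8-F4 breaks, which sets fluoride free.

What would one say from the structures alone? The forecaster pictured a substitution in which the oxygen should come in opposite the fluorine. It reasoned that fluoride is tightly bound to carbon and would leave reluctantly. The forecaster argued that the two methyl groups on the carbon would add to the barrier, and it thought that the neighbouring lone pairs of the attacking oxygen would give part of that back. In the forecaster's view the anion should be well solvated all along the path, so it expected a weakly bound complex and a demanding climb out of it. For the geometry, the forecaster reasoned that the bond to fluorine would have to stretch a good way before fluoride could go, while the new bond to oxygen should be at a middling stage. It concluded that the breaking bond would be the one further on in bond order.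

Now we look at the saddle point itself. The optimised structure has lengths of 2.18 Å for O7-C8 and 1.88 Å for C8-F4 at the transition state, and the three atoms make an angle O7-C8-F4 of 163° at the transition state. For scale, we set beside these a C8-F4 distance of 1.43 Å at the reactant end of the path and an O7-C8 distance of 1.44 Å at the product end of the path. On the oxygen side, the blind forecast of 2.02 Å for O7-C8 at the transition state came out 0.16 Å too short. The forecast of 1.92 Å for C8-F4 came out 0.04 Å too long, which counts as a hit.

How far has each bond come? A word on the measure we use: the bond orders are of Wiberg's kind, in the IAO basis and the charges are IAO charges, at B3LYP-D3(BJ)/ma-def2-SVP (with p functions on hydrogen). By that measure O7-C8 stands at 32% of its change in bond order at the transition state, and C8-F4 stands at 52% of its change in bond order. As for the sequence, along the path O7-C8 lags behind C8-F4. The blind forecast that C8-F4 would be further along than O7-C8 at the transition state holds: at the transition state, C8-F4 is further along than O7-C8. Where does that put the saddle point between the two ends? The transition state is central, and along the path the bonds change in one stage.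

Which way do the electrons go? In the calculation partner A has given up 0.24 e of charge at the transition state. On the fluorine we find F4 with a charge of -0.40 e at the reactant end of the path and then F4 with a charge of -0.71 e at the transition state.

What does it cost to bend each partner into shape? Here we need energies, and the convention is this: energies are given in free energy (harmonic, 1 M) at ωB97M-V/def2-TZVP//B3LYP-D3(BJ)/ma-def2-SVP (with p functions on hydrogen) in a conductor-like polarizable continuum model of acetonitrile, unless something else is named, and a barrier is counted from the complex of the two partners; the geometries were optimised in that medium too. For the two partners, the electronic distortion energy of partner B at B3LYP-D3(BJ)/ma-def2-SVP (with p functions on hydrogen) in a conductor-like polarizable continuum model of acetonitrile, 25.9 kcal/mol, is larger than that of partner A, 0.3 kcal/mol. Against that cost stands an electronic interaction energy of -8.2 kcal/mol between the two distorted partners at the transition state at B3LYP-D3(BJ)/ma-def2-SVP (with p functions on hydrogen) in a conductor-like polarizable continuum model of acetonitrile.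

How high is the climb, then? The computed answer is a barrier in free energy (harmonic, 1 M) above the complex of the two partners at ωB97M-V/def2-TZVP//B3LYP-D3(BJ)/ma-def2-SVP (with p functions on hydrogen) in a conductor-like polarizable continuum model of acetonitrile that comes to 22.9 kcal/mol. Regarding that height, the blind forecast of 28.0 kcal/mol for the barrier in free energy (harmonic, 1 M) above the complex of the two partners at ωB97M-V/def2-TZVP//B3LYP-D3(BJ)/ma-def2-SVP (with p functions on hydrogen) in a conductor-like polarizable continuum model of acetonitrile came out 5.1 kcal/mol too high. And where does the step end? The far side of the path shows a reaction energy in free energy (harmonic, 1 M) between the minima at the two ends of the path at ωB97M-V/def2-TZVP//B3LYP-D3(BJ)/ma-def2-SVP (with p functions on hydrogen) in a conductor-like polarizable continuum model of acetonitrile that comes to -16.9 kcal/mol.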